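Let us begin with what the forecaster could see, and what stayed hidden. You have the same view: the reactant `C[C@@H:3](O)[C:9](=O)/[C:5](N)=[CH:1]\N`, the product `C[C@@H:3](O)[C@@H:1](N)[C:5](N)=[C:9]=O`, the list of bonds that change, and the method. No number of the calculation was on show.

What do the drawn structures say? In the reactant the carbinol carbon C3 is bonded to the carbonyl carbon C9. In the product it is bonded to C1. So C3-C9 breaks and C3-C1 forms. C5 stands between C9 and C1. With C3 these atoms make the ring of four atoms at the saddle point. In the product C9 is the central carbon of a ketene.

Now the reasoning. The forecaster reasoned that an alkyl group shifting from one terminus of a three-carbon unit to the other is intrinsically difficult. It thought that the migrating carbon would have to bridge both termini in a tight arrangement while the pi system reorganises. The forecaster judged that the amino groups and the hydroxyl group would not help much. On the barrier it expected a high value. What about the look of the transition state? The forecaster held that a ketene should be less stable than the conjugated ketone. It reasoned that the transition state should therefore be late. It expected the C3-C9 contact to be long and the C3-C1 contact to be somewhat tighter than that.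

Then the calculation, geometry first. At the saddle point the calculation gives lengths of 2.25 Å for C3-C1 and 2.22 Å for C3-C9 at the transition state. How do the two compare? C3-C1 at the transition state, 2.25 Å, and C3-C9, 2.22 Å, are about the same.

Distances are one gauge and bond orders another. A word on terms: by bond order is meant the Wiberg bond order in the IAO basis, by charge the IAO charge, at B3LYP-D3(BJ)/def2-SVP on the data set's geometries. The calculation gives a bond order of 0.35 for C3-C1 at the transition state and a bond order of 0.32 for C3-C9. On how far each has come: C3-C1 stands at 36% of its change in bond order, and C3-C9 stands at 66% of its change in bond order. For the pair, on average the two forming and breaking bonds stand at 51% of their change in bond order. The two bonds of the three-carbon unit show a bond order of 1.52 for C9-C5 and a bond order of 1.07 for C5-C1.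

Now you need energies, and a convention for them: the level is B3LYP-D3/TZVP in the gas phase and the energies are given in electronic energy, unless something else is named; a barrier is counted from the reactant as the data set optimised it on its own. The energies are the RGD1 data set's own, at B3LYP-D3/TZVP; the set assigned the saddle point to this reaction with a trained classifier and reports no path followed from it at a DFT level; bond orders and charges are ours, at B3LYP-D3(BJ)/def2-SVP on the data set's geometries. How high is the saddle point? The calculation gives a barrier of 72.8 kcal/mol in electronic energy at B3LYP-D3/TZVP in the gas phase (above the reactant as the data set optimised it on its own). Between the two sides it gives a reaction energy of 23.9 kcal/mol in electronic energy at B3LYP-D3/TZVP in the gas phase (between the molecules of the two sides, each as the data set optimised it on its own). For the way back it gives a reverse barrier of 48.9 kcal/mol in electronic energy at B3LYP-D3/TZVP in the gas phase (above the product as the data set optimised it on its own).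

That leaves the verdicts, item by item. On the height: the blind forecast of 52.0 kcal/mol for the barrier in electronic energy at B3LYP-D3/TZVP in the gas phase (above the reactant as the data set optimised it on its own) came out 20.8 kcal/mol too low. On the forming bond: the blind forecast of 2.05 Å for C3-C1 at the transition state came out 0.20 Å too short. On the breaking bond: the forecast of 2.20 Å for C3-C9 came out 0.02 Å too short, which counts as a hit. On the position of the saddle point: the blind forecast that the transition state would be late does not hold: this is a central transition state.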